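In `C/[C:3]([CH:9]=O)=[C:1](\N)[CH3:5]` the reacting atoms are C1, C3, C9 and C5. C1 carries the amino group and the carbon C5, C3 carries a methyl group and the aldehyde carbon C9, and C1 and C3 are joined by the double bond. In the products `[CH3:5][CH:9]=O` and `C[C:3]#[C:1]N` the carbon C5 is bonded to C9. Between the two pictures C5-C9 forms, C5-C1 breaks and C3-C9 breaks, and at the saddle point the four reacting atoms form a ring of four. The second reactant, `C/[C:3]([CH:9]=O)=[C:1](\N)[CH2:5]O`, differs in one group: a hydrogen on C5 is replaced by a hydroxy group, and the aldehyde product becomes `O=CCO`. The change sits directly on an atom that gives up one bond and receives another.

The forecaster pictured C5 at the saddle point as a bridging carbon, bound in part to both C1 and C9, and expected it to be short of electrons there. The forecaster reasoned that a lone pair of an oxygen attached to C5 could donate into this centre, so that a hydroxymethyl group should migrate more readily than a methyl group. A contact of the hydroxy group with the carbonyl oxygen or the amino group was expected to help further at the compact saddle point. Against this the forecaster weighed the size of the group and a possible contact of the same kind in the reactant, and it judged the donation to be the dominant effect.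

For the energies, what follows is electronic energy at B3LYP-D3/TZVP in the gas phase wherever nothing else is named, with each barrier counted from the reactant as the data set optimised it on its own. The energies are the RGD1 data set's own, at B3LYP-D3/TZVP; the set assigned each saddle point to its reaction with a trained classifier and reports no path followed from any of them at a DFT level; bond orders and charges are ours, at B3LYP-D3(BJ)/def2-SVP on the data set's geometries. On the effect of the hydroxy group, the calculation gives that the barrier in electronic energy at B3LYP-D3/TZVP in the gas phase (above the reactant as the data set optimised it on its own) of the hydroxy member lies 2.6 kcal/mol below that of the hydrogen member. On which member has which barrier: the blind forecast that the hydroxy member would have the lower barrier holds: the barrier in electronic energy at B3LYP-D3/TZVP in the gas phase (above the reactant as the data set optimised it on its own) for the hydroxy member, 96.2 kcal/mol, is lower than that for the hydrogen member, 98.8 kcal/mol. On the size of the gap: the blind forecast of 3.0 kcal/mol for the gap by which the hydroxy member would lie below the other, both barriers taken in electronic energy at B3LYP-D3/TZVP in the gas phase (above the reactant as the data set optimised it on its own), came out 0.4 kcal/mol too large, which counts as a hit.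

The group stands on C5. The bonds to ask about next are the two that C5 takes part in. For the forming bond the calculation gives that C5-C9 at the transition state of the hydrogen member, 1.92 Å, is shorter than that bond at the transition state of the hydroxy member, 1.96 Å. Within the hydrogen member, C5-C9 at the transition state of the hydrogen member, 1.92 Å, is shorter than C5-C1, 2.30 Å. Within the hydroxy member, C5-C1 at the transition state of the hydroxy member, 2.33 Å, is longer than C5-C9, 1.96 Å.

The remaining breaking bond is C3-C9, which does not involve C5. For what follows, by bond order is meant the Wiberg bond order in the IAO basis, at B3LYP-D3(BJ)/def2-SVP on the data set's geometries. In the hydrogen member C5-C9 is further along than C3-C9 at the transition state of the hydrogen member, and at the transition state of the hydrogen member, C3-C9 is less advanced than C5-C1. In the hydroxy member, at the transition state of the hydroxy member, C3-C9 is less advanced than C5-C9, and at the transition state of the hydroxy member, C5-C1 is further along than C3-C9. Set side by side, the share of its change in bond order that C3-C9 has made at the transition state of the hydroxy member, 21%, is larger than that at the transition state of the hydrogen member, 14%. For the other quantities the calculation gives that the two members are about the same in the C3-C9 distance, the share of its change in bond order that C5-C9 has made and the share of its change in bond order that C5-C1 has made, all at the transition state. As to its position, the transition state is central in both members. For the product side, the reaction energy in electronic energy at B3LYP-D3/TZVP in the gas phase (between the molecules of the two sides, each as the data set optimised it on its own) for the hydrogen member, 49.0 kcal/mol, and that for the hydroxy member, 49.2 kcal/mol, are about the same.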